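Question: for the step below, what number is "the barrier", from which point is it counted, and what becomes of it at other levels on the same geometries?

The step is `CC[CH2:10]/[C:3](C)=[CH:6]\[CH:11]=[CH:9]/[CH:7]=[CH2:1]>>CC\[CH:10]=[C:3](C)/[CH:6]=[CH:11]\[CH:9]=[CH:7]/[CH3:1]`. Reading the reactant along the chain, C10 is a methylene carbon that bears an ethyl group and the migrating H10, and it is joined to C3. C3 bears a methyl group and opens a run of three drawn double bonds, C3-C6, C11-C9 and C7-C1, and this run stops at the terminal methylene carbon C1. In the product, C1 is the carbon of a methyl group, and C10 bears its ethyl group and one hydrogen. Comparing the two drawings gives the bond changes. The new bond H10-C1 forms and H10-C10 breaks. C10-C3, C6-C11 and C9-C7 each rise to a double bond, while C3-C6, C11-C9 and C7-C1 each drop to a single bond.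

As drawn, from left to right, this step is a [1,7]-sigmatropic hydrogen shift.

How high is the saddle point that separates these two structures? The level is ωB97M-V/def2-TZVP//B3LYP-D3(BJ)/def2-SVP in the gas phase and the energies are given in electronic energy, unless something else is named; a barrier is counted from the reactant at its lowest located minimum. For this step the calculation finds a barrier in electronic energy above the reactant at its lowest located minimum at ωB97M-V/def2-TZVP//B3LYP-D3(BJ)/def2-SVP in the gas phase that comes to 29.0 kcal/mol.

From where else can the count begin? The path itself has a minimum at its reactant end, and that minimum is a starting point of its own. Counted from there, the same saddle point carries a barrier in electronic energy above the minimum at the reactant end of the path at ωB97M-V/def2-TZVP//B3LYP-D3(BJ)/def2-SVP in the gas phase that comes to 22.8 kcal/mol.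

What do other levels make of the same structures? The barrier in electronic energy above the reactant at its lowest located minimum in the gas phase, always with the saddle point and the minima on both sides as optimised at B3LYP-D3(BJ)/def2-SVP, comes to 23.4 kcal/mol at B3LYP-D3(BJ)/def2-SVP, 21.3 kcal/mol at PBE0-D3(BJ)/def2-SVP, 23.1 kcal/mol at PBE0-D3(BJ)/def2-TZVP, 26.7 kcal/mol at ωB97X-D/6-311+G(d,p) and 29.0 kcal/mol at ωB97M-V/def2-TZVP.

How far does each level move the number away from the one at the level of the geometry? Three comparisons answer this, one at a time. In the opening comparison, set against B3LYP-D3(BJ)/def2-SVP, PBE0-D3(BJ)/def2-SVP//B3LYP-D3(BJ)/def2-SVP lowers the barrier, counted from the reactant at its lowest located minimum, by 2.1 kcal/mol, both in electronic energy in the gas phase. The next comparison keeps the functional and changes the basis set, and there, set against B3LYP-D3(BJ)/def2-SVP, PBE0-D3(BJ)/def2-TZVP//B3LYP-D3(BJ)/def2-SVP moves the barrier, counted from the reactant at its lowest located minimum, by 0.3 kcal/mol, which counts as about the same, both in electronic energy in the gas phase. In the remaining comparison, set against B3LYP-D3(BJ)/def2-SVP, ωB97X-D/6-311+G(d,p)//B3LYP-D3(BJ)/def2-SVP raises the barrier, counted from the reactant at its lowest located minimum, by 3.3 kcal/mol, both in electronic energy in the gas phase.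

Where does the step lead? The step has a -3.6 kcal/mol reaction energy in electronic energy between the minima at the two ends of the path at ωB97M-V/def2-TZVP//B3LYP-D3(BJ)/def2-SVP in the gas phase. The same path shows a -3.8 kcal/mol reaction energy in electronic energy between the minima at the two ends of the path at B3LYP-D3(BJ)/def2-SVP in the gas phase.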